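`CS[C:8]([O:9][C@@H:6](CC1OCCO1)[CH2:1]C)=[S:4]>>C/[CH:1]=[CH:6]/CC1OCCO1.CS[C:8](=[O:9])[SH:4]`

`COC(=O)CC[C@H:6]([CH2:1]C)[O:9][C:8](SC)=[S:4]>>COC(=O)CC/[CH:6]=[CH:1]/C.CS[C:8](=[O:9])[SH:4]`

As drawn, from left to right, either reaction is a Chugaev elimination.

What stays the same in both: the reactant is a methyl xanthate ester of a secondary alcohol. The thiocarbonyl carbon C8 carries a methylthio group, a double bond to S4 and a single bond to O9, and O9 is joined to the carbinol carbon C6. C6 also carries an ethyl group through its methylene carbon C1, and H1 is one of the hydrogens on C1. The reacting atoms H1, C1, C6, O9, C8 and S4 form a ring of six atoms at the transition state. H1-S4 forms, H1-C1 breaks and C6-O9 breaks. C1-C6 rises to a double bond, O9-C8 rises to a double bond, and C8-S4 drops to a single bond.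

The difference sits on the remaining carbon substituent of C6, a methylene. In the 1,3-dioxolan-2-yl member, this methylene bears a five-membered ring with two oxygens, joined through the carbon between them. In the (methoxycarbonyl)methyl member, it bears a second methylene ending in a methyl ester. Either group stands one methylene away from C6, off the reacting atoms. Each member gives an alkene across C1-C6, drawn trans, with a methyl on C1 and the group's methylene on C6. The second product is the same for both: a methyl dithiocarbonate, with O9 as the carbonyl oxygen on C8 and the former H1 on S4 as a thiol.

For either member a barrier is the height above the reactant at its lowest located minimum; the geometries come from B3LYP-D3(BJ)/def2-SVP for both levels; electronic energy and the gas phase apply to every barrier here; gaps of 1.0 kcal/mol or less are left uncalled.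

The 1,3-dioxolan-2-yl member comes to a barrier of 36.7 kcal/mol at B3LYP-D3(BJ)/def2-SVP, the (methoxycarbonyl)methyl member to one of 37.7 kcal/mol; with 1.0 kcal/mol between the two, the barriers are too close to call.

The 1,3-dioxolan-2-yl member's barrier stands at 33.7 kcal/mol and the (methoxycarbonyl)methyl member's at 35.1 kcal/mol at B3LYP-D3(BJ)/def2-TZVP: the two lie 1.4 kcal/mol apart, and the 1,3-dioxolan-2-yl member has the lower barrier.

The barriers move by -3.0 kcal/mol for the 1,3-dioxolan-2-yl member and by -2.6 kcal/mol for the (methoxycarbonyl)methyl member between B3LYP-D3(BJ)/def2-SVP and B3LYP-D3(BJ)/def2-TZVP; taken as the (methoxycarbonyl)methyl member's barrier less the 1,3-dioxolan-2-yl member's, the gap is +1.0 kcal/mol at B3LYP-D3(BJ)/def2-SVP and +1.4 kcal/mol at B3LYP-D3(BJ)/def2-TZVP, a move of 0.4 kcal/mol.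

Taking the counted pairs of the class together, 117 pairs of 137 reactions, a barrier's move has a median size of 1.8 kcal/mol, a gap's move one of 0.6 kcal/mol, and eight of ten gaps move by no more than 1.1 kcal/mol; among the 85 pairs with a called gap at B3LYP-D3(BJ)/def2-SVP the order is the same at B3LYP-D3(BJ)/def2-TZVP for 68, the other way round for none and too close to call for 17; the count takes in this pair too.

Turning to a further pair of the class, the gap at B3LYP-D3(BJ)/def2-SVP stands for the gap at B3LYP-D3(BJ)/def2-TZVP, give or take 1.1 kcal/mol in eight cases of ten; against a gap's 0.6 kcal/mol, a barrier's own median move is 1.8 kcal/mol: twice as much or more; what is counted is what the change of level does to a pair's gap, not the error of either level.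

This pair's own move of the gap, 0.4 kcal/mol, lies within the 1.1 kcal/mol that covers eight cases of ten; the order of the two is too close to call at B3LYP-D3(BJ)/def2-SVP and called at B3LYP-D3(BJ)/def2-TZVP, with the 1,3-dioxolan-2-yl member the lower.

How often such an estimate holds was counted on some computed cases of the class; for further cases it may hold less often.

On the same geometries the more reliable ωB97M-V/def2-TZVP gives barriers of 41.8 kcal/mol for the 1,3-dioxolan-2-yl member and 43.0 kcal/mol for the (methoxycarbonyl)methyl member.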